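`C/[N:6]=[C:1](/N)[C:8](=O)[C:9](=O)[OH:7]`

N6-H7 has to be made, and O7-H7 and C9-C8 have to be broken, in `C/[N:6]=[C:1](/N)[C:8](=O)[C:9](=O)[OH:7]>>C[NH:6][C:1](N)=[C:8]=O.O=[C:9]=[O:7]`. A class means here the same pattern of bonds that form, break or change their order, between the same elements; its members are steps of two public data sets, computed anew.

The starting molecule has two carbonyl carbons in a row. C9 is the carbon of a carboxylic acid: it bears a doubly bonded oxygen and the hydroxyl oxygen O7, and the acid hydrogen H7 sits on O7. C8 is a ketone carbon, joined to C9 on one side and to C1 on the other, with its own doubly bonded oxygen. C1 is the carbon of an amidine: it carries an amino group and a double bond to N6, and N6 bears a methyl group and, as drawn, no hydrogen. The molecule has no ring; its reacting atoms run as a chain from N6 through C1, C8 and C9 to O7, with H7 at the end. Every atom is neutral as drawn, on both sides of the reaction.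

In this step H7 passes from O7 to N6: O7-H7 breaks and N6-H7 forms. C9-C8 breaks in the same step, and C9 departs with its two oxygens as carbon dioxide, in which C9-O7 rises to a double bond. On the other fragment C8-C1 rises to a double bond and C1-N6 drops to a single bond. That fragment is a ketene: C8 bears its oxygen and a double bond to C1, C1 bears the amino group, and N6 is an amine nitrogen carrying the former H7 and the methyl group. At the saddle point the reacting atoms H7, N6, C1, C8, C9 and O7 form a ring of six atoms.

The geometries come from B3LYP-D3(BJ)/def2-SVP; the barriers, electronic energies in the gas phase, count from the minimum at the reactant end of the path. At M06-2X/def2-TZVP this step's barrier is 29.1 kcal/mol, at ωB97M-V/def2-TZVP 28.1 kcal/mol: a move by -1.0 kcal/mol. Among the 31 steps of its class computed alike the median move is +0.5 kcal/mol; between -0.1 kcal/mol and +1.4 kcal/mol lie eight of ten: this step lies under the lower end of that span. A small median move, +0.5 kcal/mol: what counts on a next step of this class computed alike is the allowance, 0.9 kcal/mol around the barrier at M06-2X/def2-TZVP with the median added: it held in eight of ten or more of these steps. For this step the sum is 29.6 kcal/mol and the barrier at ωB97M-V/def2-TZVP 28.1 kcal/mol: 1.5 kcal/mol apart, outside the allowance; with nothing added the two barriers lie 1.0 kcal/mol apart; this step is one of the 31 steps counted.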